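`[H]/N=[C:1](/C)[CH:4]=C.C[NH:8]C`

Start with the bonds that have to be made and broken between C1, C4, N8 and H8, and read them off the reaction as drawn: `[H]/N=[C:1](/C)[CH:4]=C.C[NH:8]C>>[H]/N=[C:1](/C)[N:8](C)C.C=[CH2:4]`. The steps classed with this one are steps that start from two molecules, taken from a public data set and computed anew; they share one pattern of bonds with it: a carbon-hydrogen bond forms, a carbon-nitrogen bond forms, a carbon-carbon bond breaks and a hydrogen-nitrogen bond breaks. Membership goes by the changing bonds and by which of them share an atom, not by what else the molecules bear; the largest member has 10 non-hydrogen atoms.

What are the two molecules on the left? One is an imine with a single hydrogen on its nitrogen. Its imine carbon, C1, bears no hydrogen; it carries a methyl group and a vinyl group. C4 is the vinyl carbon bonded to C1, and on it you find one hydrogen and a double bond to a methylene end. The other molecule is dimethylamine, a secondary amine: N8 carries two methyl groups and H8. Neither molecule has a formal charge. Which bonds does the step change? On the amine, N8-H8 breaks. On the imine, C1-C4 breaks. Across the two molecules, N8-C1 forms and H8-C4 forms. How are the four reacting atoms linked at the transition state? C1, C4, H8 and N8 make up a ring of four atoms there. And what is new on the right? One product is an amidine: C1 now bears the dimethylamino group. C4, now with two hydrogens, belongs to ethene.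

Measured from the separated molecules, the two barriers share one level, B3LYP-D3(BJ)/def2-SVP, which also gave geometries and harmonic frequencies; each gas counts as ideal, 1 atm, 298.15 K; in this class two molecules meet at the saddle point. To reach a free energy of activation the electronic barrier is corrected for zero-point energy, for thermal enthalpy and, through minus the temperature times its change, for entropy. In electronic energy the barrier is 68.8 kcal/mol, in free energy 79.8 kcal/mol: this step's correction comes to +11.0 kcal/mol. +12.7 kcal/mol is the entropy term by itself: where two molecules moved and turned freely, one unit does so at the saddle point, and the rest has become vibration. In the 88 steps counted for this class the median correction is +9.7 kcal/mol, four in five from +8.3 kcal/mol to +11.2 kcal/mol; this step's correction lies inside that range. Adding 9.7 kcal/mol to the electronic barrier of each of these steps gave the one in free energy to within 1.5 kcal/mol in at least four cases in five: the margin to keep. For this step the sum is 78.5 kcal/mol, the computed barrier 79.8 kcal/mol: a gap of 1.3 kcal/mol, inside the margin.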